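`FC(F)(F)[C:1]([CH:3]=[CH2:9])=[CH2:6].O=C1OC[CH:2]=[CH:7]1`

Look at the ring of six reacting atoms at the saddle point: C1, C3, C9, C7, C2 and C6. Four of them come from the diene `[CH2:9]=[CH:3][C:1](=[CH2:6])C(F)(F)F`, which carries a trifluoromethyl group on C1. Two come from the lactone `O=C1[CH:7]=[CH:2]CO1`, where C2 and C7 are the carbons of the ring double bond. With labels on the reacting atoms the step is `FC(F)(F)[C:1]([CH:3]=[CH2:9])=[CH2:6].O=C1OC[CH:2]=[CH:7]1>>O=C1OC[C@@H:2]2[CH2:6][C:1](C(F)(F)F)=[CH:3][CH2:9][C@H:7]12`.

What has to happen to the bonds? You can read it off the drawings. C9-C7 forms and C6-C2 forms. C9-C3 drops to a single bond, C1-C6 drops to a single bond, and C7-C2 drops to a single bond. C3-C1 rises to a double bond. The product `O=C1OC[C@@H:2]2[CH2:6][C:1](C(F)(F)F)=[CH:3][CH2:9][C@H:7]12` has a new carbon ring joined to the lactone ring along C2 and C7. The saddle point is the endo one.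

Where do the structures come from? The saddle point and the minima on both sides were optimised at B3LYP-D3(BJ)/def2-SVP in the gas phase, and every other level is a single point on those structures.

Now you can ask the questions. How high is the barrier at the level that found the structures? What do the other levels make of the same structures? And what does the reaction energy come to at each of them?

A word on conventions before any value appears: energies are given in electronic energy at B3LYP-D3(BJ)/def2-SVP in the gas phase, unless something else is named, and a barrier is counted from the separated molecules.

Barriers come before anything else. As for the climb to the saddle point, keeping the structures of the saddle point and of the minima on both sides as B3LYP-D3(BJ)/def2-SVP gave them, the barrier in electronic energy above the separated molecules in the gas phase is 11.2 kcal/mol at B3LYP-D3(BJ)/def2-SVP, 9.8 kcal/mol at PBE0-D3(BJ)/def2-SVP and 13.7 kcal/mol at PBE0-D3(BJ)/def2-TZVP.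

Now turn to the reaction energies, in the same order of levels. For the level of the structures the calculation finds a -47.5 kcal/mol reaction energy in electronic energy between the separate, relaxed molecules of the two sides at B3LYP-D3(BJ)/def2-SVP in the gas phase. The next level in the order yields a -57.7 kcal/mol reaction energy in electronic energy between the separate, relaxed molecules of the two sides at PBE0-D3(BJ)/def2-SVP//B3LYP-D3(BJ)/def2-SVP in the gas phase. With the last level you get a -50.2 kcal/mol reaction energy in electronic energy between the separate, relaxed molecules of the two sides at PBE0-D3(BJ)/def2-TZVP//B3LYP-D3(BJ)/def2-SVP in the gas phase.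

How do the barriers stand against the level of the structures? Here is the shift for one of the single-point levels: set against B3LYP-D3(BJ)/def2-SVP, PBE0-D3(BJ)/def2-SVP//B3LYP-D3(BJ)/def2-SVP lowers the barrier, counted from the separated molecules, by 1.5 kcal/mol, both in electronic energy in the gas phase. And for the other, set against B3LYP-D3(BJ)/def2-SVP, PBE0-D3(BJ)/def2-TZVP//B3LYP-D3(BJ)/def2-SVP raises the barrier, counted from the separated molecules, by 2.4 kcal/mol, both in electronic energy in the gas phase.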